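You asked me: what separates the two ways in which this nitrone can add to this alkyne? Let us begin with the drawings, taking one partner at a time. The nitrone is `CC[N+:8](=[CH2:3])[O-:5]`. Its carbon C3 is a methylene end, drawn double to N8. N8 carries the ethyl group and also O5, and O5 bears the formal negative charge. The alkyne is `C[C:2]#[C:7]c1ccccn1`. Its two carbons are joined by the triple bond: C2 carries a methyl group, and C7 carries the pyridyl ring, attached through the ring carbon next to the ring nitrogen.

Now look at the reacting ends. C3 and O5 each need an alkyne carbon, and there are two ways to pair them. Path 1 is `CC[N+:8](=[CH2:3])[O-:5].C[C:2]#[C:7]c1ccccn1>>CC[N:8]1[CH2:3][C:2](C)=[C:7](c2ccccn2)[O:5]1`. Here C3-C2 forms and O5-C7 forms, and the pyridyl ring ends up on the carbon bound to oxygen. Path 2 is `CC[N+:8](=[CH2:3])[O-:5].C[C:2]#[C:7]c1ccccn1>>CC[N:8]1[CH2:3][C:7](c2ccccn2)=[C:2](C)[O:5]1`. Here C3-C7 forms and O5-C2 forms, and the methyl group ends up on the carbon bound to oxygen. Notice what the two have in common. Each makes one carbon-carbon bond and one carbon-oxygen bond, C3-N8 drops to a single bond, C2-C7 drops to a double bond, and the product holds a five-membered ring of N8, C3, the two alkyne carbons and O5. Only the partners differ.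

What might one make of this from the structures alone? The forecaster reasoned that the nitrone's empty orbital should be concentrated on C3, and that the alkyne's filled orbital should have its larger lobe on C2. Matching those lobes would send C3 toward C2 and O5 toward C7. The forecaster judged that the pyridyl ring would be mildly electron-withdrawing and would erode that preference slightly. The forecaster expected that path 1 would have the lower barrier, by a small margin.

Now the energies. What follows is electronic energy at ωB97M-V/def2-TZVP on geometries from B3LYP-D3(BJ)/def2-SVP in the gas phase, with each barrier counted from the separated molecules, wherever nothing else is named. On the order of the two barriers, the blind forecast that path 1 would have the lower barrier does not hold: the barrier in electronic energy above the separated molecules at ωB97M-V/def2-TZVP//B3LYP-D3(BJ)/def2-SVP in the gas phase on path 1, 14.1 kcal/mol, is higher than that on path 2, 10.5 kcal/mol. The blind forecast of 1.5 kcal/mol for the gap by which path 1 would lie below the other, both barriers taken in electronic energy above the separated molecules at ωB97M-V/def2-TZVP//B3LYP-D3(BJ)/def2-SVP in the gas phase, came out 5.1 kcal/mol too large.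

Let us walk along each path to its transition state, where the reacting atoms form a ring of five atoms. Take path 1: the optimised structure shows C3-C2 at 2.07 Å and O5-C7 at 2.27 Å at the transition state of path 1. Distances alone give no measure of progress, so we need a second yardstick, and bond orders are Wiberg bond orders in the IAO basis, at B3LYP-D3(BJ)/def2-SVP. C3-C2 has covered 40% of the way to its product bond order at the transition state of path 1, and O5-C7 has covered 23% of the way to its product bond order. At the transition state of path 1, O5-C7 is less advanced than C3-C2.

Now path 2, with the alkyne turned the other way round. Its saddle point has C3-C7 at 2.18 Å and O5-C2 at 2.11 Å at the transition state of path 2. On the same yardstick, C3-C7 has covered 33% of the way to its product bond order, and O5-C2 has covered 29% of the way to its product bond order. C3-C7 and O5-C2 are about equally far along at the transition state of path 2.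

Where do these two saddle points stand along their paths? The transition state is early in both paths.

With both structures in view, we can return to the heights and set them side by side. In the calculation, the barrier in electronic energy above the separated molecules at ωB97M-V/def2-TZVP//B3LYP-D3(BJ)/def2-SVP in the gas phase of path 1 lies 3.6 kcal/mol above that of path 2. Of the two routes, path 2 is favoured over path 1, of the paths computed.

What about the end of each path, the finished ring? The reaction energy in electronic energy between the separate, relaxed molecules of the two sides at ωB97M-V/def2-TZVP//B3LYP-D3(BJ)/def2-SVP in the gas phase on path 2, -54.7 kcal/mol, is lower than that on path 1, -51.3 kcal/mol.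

There is a second reading of the two barriers, and in it the barrier in electronic energy above the separated molecules at B3LYP-D3(BJ)/def2-SVP in the gas phase on path 2, 5.4 kcal/mol, is lower than that on path 1, 7.5 kcal/mol.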